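Which groups sit on the reacting atoms? The step is drawn as `[H]/N=[CH:3]/[C:2](=[CH:4]\C(=C)C)[NH2:1]>>[H]/N=[CH:3]/[CH:4](C(=C)C)[C-:2]=[NH2+:1]`. Steps of two public data sets, computed anew, with the same pattern of forming, breaking and order-changing bonds between the same elements make up its class.

What is the reactant? It is a neutral open chain with no ring. C2 carries three groups: the amino group through N1, which bears two hydrogens; the imine carbon C3; and C4, to which it is doubly bonded. C3 holds one hydrogen and is doubly bonded to a nitrogen that also bears one hydrogen. C4 holds one hydrogen and the isopropenyl group, whose attached carbon bears a methyl group and a methylene end. Read along the chain, the imine double bond, the C2-C4 double bond and the methylene double bond alternate with single bonds.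

Which bonds change? Four do, all among the labelled atoms. C4-C3 forms and C2-C3 breaks, so the imine group passes from C2 to the neighbouring carbon C4. C2-C4 drops to a single bond, and C2-N1 rises to a double bond.

What shape do the reacting atoms take at the saddle point? There C2, C3 and C4 form a three-membered ring, and C2-N1 lies outside it.

What is new in the product? C4 is now a saturated carbon with four neighbours: its hydrogen, the isopropenyl group, C3 and C2. C2 has two neighbours, C4 and N1, and bears a formal negative charge. N1 bears a formal positive charge, so the product as drawn carries no net charge.

Both barriers are electronic energies in the gas phase, counted from the minimum at the reactant end of the path, on geometries from B3LYP-D3(BJ)/def2-SVP. From M06-2X/def2-TZVP to ωB97M-V/def2-TZVP this step's barrier goes from 61.7 kcal/mol to 62.3 kcal/mol: by +0.6 kcal/mol. Its class, 116 steps computed alike, has a median of -0.3 kcal/mol for that change, with eight of ten from -1.1 kcal/mol to +0.6 kcal/mol: this step lies at the upper edge of that span. The class's median move, -0.3 kcal/mol, is small: what counts on a next step of this class computed alike is the allowance: the barrier at M06-2X/def2-TZVP with the median added came within 0.9 kcal/mol of the barrier at ωB97M-V/def2-TZVP in eight of ten or more of these steps. For this step too the sum came within the allowance: 61.4 kcal/mol, 0.9 kcal/mol from its barrier at ωB97M-V/def2-TZVP; taken as it is, the barrier at M06-2X/def2-TZVP misses that at ωB97M-V/def2-TZVP by 0.6 kcal/mol; this step is one of the 116 steps counted.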